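How high is the barrier when this ring begins to move? We turn to the drawing: `[C:5](=S)([S:1]Cc1nnn(c1)Cc1ccc(C)cc1)[N:3]1[CH2:4][CH2:7][N:2]([CH2:8][CH2:6]1)C(NC(C)C)=O`. No bond forms or breaks: this is a piperazine ring leaving its chair. The ring runs N3, C4, C7, N2, C8, C6 and back to N3, with the two nitrogens facing each other across it. On N2 sits a urea carbonyl whose far nitrogen carries an isopropyl group. On N3 sits C5, a thiocarbonyl carbon that also holds S1, and S1 leads through a methylene to a triazole ring bearing a methylbenzyl group. The source of both geometries and energies is a neural network potential named OrbMol v2. The drawing leaves several things open, and we put them as questions. What shape does the ring reach? Does N2 stay pyramidal or go flat as the ring folds? Does C5-N3 hold its plane at the top of the path, or does it turn? Which end lies lower, the start or the finish? We take the ring first. The ring starts as a chair and finishes as a twist-boat. The potential aims to copy ωB97M-V with def2-TZVPD. Now we follow N2 and the thiocarbonyl arm. The sum of the three bond angles at N2 is about 350° in the chair, 350° in the transition structure and about 360° in the twist-boat. At the saddle point the twist about C5-N3 (zero when flat) comes to about 5°. The scale is gas-phase electronic energy, from the starting form. We read off a barrier of 8.6 kcal/mol. The path started from a single starting conformer. The end minus the start is 0.8 kcal/mol, too little to call one the lower. This is the first leg of a ring inversion; the way on to the other chair was not computed.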